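In `[C-:6]#[O+:7].[H]/N=[C:3](/C)[N:1](C)C>>[H]/N=[C:3](/C)[C:6](=[O:7])[N:1](C)C` the bonds to make are C6-C3 and N1-C6, and the bond to break is N1-C3.
In this step a carbon-carbon bond forms, a carbon-nitrogen bond forms, a carbon-nitrogen bond breaks and a carbon-oxygen triple bond becomes a double bond; the steps of its class, steps that start from two molecules, taken from a public data set and computed anew, all share this pattern of bonds between the same elements.
In the steps of one class the same bonds change and the same ones share an atom; the members have at most 10 non-hydrogen atoms.
One partner is carbon monoxide: C6 carries the formal negative charge, O7 carries the formal positive charge, and a triple bond joins the two. C6 bears nothing else. The other partner is an acetamidine. Its central carbon C3 bears a methyl group, a double bond to an unlabelled nitrogen with one hydrogen on it, and a single bond to N1. N1 carries two methyl groups and no hydrogen. C6 has to end up bonded to both C3 and N1, two atoms that are bonded to each other in the reactant, so the carbon of carbon monoxide is inserted into N1-C3. At the saddle point three of the four labelled atoms form a ring, and the other labelled atom lies outside it. In the product C3 bears C6 in place of N1, and C6 is a neutral amide carbon bearing C3, N1 and a double bond to O7. The formal charges of carbon monoxide are gone, and an imine carbon is joined directly to a dimethylamide group.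
Counted from the separated molecules: electronic energies, gas phase, geometries from B3LYP-D3(BJ)/def2-SVP throughout.
Between B3LYP/def2-SVP and B3LYP-D3(BJ)/def2-SVP this step's barrier moves by -3.9 kcal/mol: from 62.4 kcal/mol to 58.5 kcal/mol.
For that change the class's median is -3.4 kcal/mol over 68 steps computed alike; eight of ten lie between -4.0 kcal/mol and -2.9 kcal/mol; this step lies inside that span.
For a next step of this class computed alike, add the class's median to its barrier at B3LYP/def2-SVP and allow 0.6 kcal/mol either way for the barrier at B3LYP-D3(BJ)/def2-SVP: in the class itself that held for eight of ten or more of the steps.
Left as it stands, this step's 62.4 kcal/mol at B3LYP/def2-SVP lies 3.9 kcal/mol from its barrier at B3LYP-D3(BJ)/def2-SVP; once the median is added the distance is 0.5 kcal/mol (the sum: 59.0 kcal/mol): within the allowance.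
This step is one of the 68 steps counted.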